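The forecaster saw the structures, the bonds that change, the level, the medium and the question asked. It saw no energy, no distance, no bond order and no charge from the calculation. The step as drawn runs `Fc1ccccc1[C:7]#[N+:5][O-:4].C1CC1[C:8]#[CH:1]>>Fc1ccccc1-[c:7]1[n:5][o:4][c:8](C2CC2)[cH:1]1`.

As drawn, from left to right, this step is a 1,3-dipolar cycloaddition of a nitrile oxide to an alkyne.

Partner A is `[O-:4][N+:5]#[C:7]c1ccccc1F`, which bears O4, N5 and C7, and partner B is `[CH:1]#[C:8]C1CC1`, which bears C1 and C8. In partner A, C7 is triple-bonded to N5, and N5 also bears O4. N5 carries a formal positive charge and O4 a formal negative one. C7 also bears a fluorophenyl ring. In partner B, C1 and C8 are joined by a triple bond. C1 bears a hydrogen and C8 bears a cyclopropyl group. Two bonds form, C7-C1 and O4-C8. The product ring holds five atoms: C7, N5, O4, C8 and C1.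

How high should the climb be? The forecaster judged both substituents to be mild. It expected the fluorophenyl ring to conjugate with the dipole and to stabilize it slightly. It expected the ortho fluorine to add some electron withdrawal and some twist, and it thought this would raise the barrier modestly. The cyclopropyl group should act as a weak donor through its bent bonds, and partner B should behave close to an unactivated terminal alkyne. The forecaster judged that these mild effects would leave a facile addition.

What should the two contacts look like at the transition state? The forecaster reasoned that the new carbon-carbon bond would involve a better-matched orbital pair than the carbon-oxygen bond. It expected C7-C1 to be the shorter contact, and it expected O4-C8 to trail. Both distances should stay well beyond the final ring bonds.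

And where on the path should the transition state lie? The forecaster reasoned that the large exothermicity of forming the ring would keep the transition state early. The long contacts should likewise mark a reactant-like geometry.

Now to the distances. In the product ring the calculation has a C7-C1 distance of 1.43 Å at the product end of the path and an O4-C8 distance of 1.35 Å. Back at the saddle point, the carbon-carbon contact comes with a C7-C1 distance of 2.20 Å at the transition state. The forecast of 2.22 Å for C7-C1 proved 0.02 Å too long, which counts as a hit. On the oxygen side, the optimised structure has an O4-C8 distance of 2.42 Å. The forecast of 2.45 Å for O4-C8 proved 0.03 Å too long, which counts as a hit.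

How far has the bonding moved at that point? By bond order is meant the Wiberg bond order in the IAO basis, by charge the IAO charge, at B3LYP-D3(BJ)/def2-SVP. The new contacts carry a bond order of 0.27 for C7-C1 at the transition state and a bond order of 0.17 for O4-C8. Inside the partners the calculation has a bond order of 1.43 for N5-O4, a bond order of 2.07 for C7-N5 and a bond order of 2.58 for C1-C8. C7-C1 stands at 22% of its change in bond order, and O4-C8 stands at 15% of its change in bond order. On average the two forming bonds stand at 19% of their change in bond order. The same point has a synchronicity of 0.80 at the transition state. The blind forecast that the transition state would be early holds: the transition state is early.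

What happens to the charges on the four reacting ring atoms? For O4 the path runs from a charge of -0.36 e on O4 at the reactant end of the path to a charge of -0.31 e on O4 at the transition state. For C8 it runs from a charge of -0.02 e on C8 at the reactant end of the path to a charge of 0.01 e on C8 at the transition state. For C7 it runs from a charge of 0.01 e on C7 at the reactant end of the path to a charge of 0.03 e on C7 at the transition state. For C1 the reactant end has a charge of -0.26 e on C1 at the reactant end of the path, and the saddle point has a charge of -0.26 e on C1 at the transition state.

Which orbitals face each other? Partner A has the HOMO of partner A at -6.6 eV at B3LYP-D3(BJ)/def2-SVP and the LUMO of partner A at -1.7 eV at B3LYP-D3(BJ)/def2-SVP. Partner B has the HOMO of partner B at -6.8 eV at B3LYP-D3(BJ)/def2-SVP and the LUMO of partner B at 0.9 eV at B3LYP-D3(BJ)/def2-SVP. Across the pair, the gap from the HOMO of partner A to the LUMO of partner B at B3LYP-D3(BJ)/def2-SVP, 7.5 eV, is larger than the gap from the HOMO of partner B to the LUMO of partner A at B3LYP-D3(BJ)/def2-SVP, 5.1 eV.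

What does it cost to reach this shape? The level is ωB97M-V/def2-TZVP//B3LYP-D3(BJ)/def2-SVP in the gas phase, the energies are given in enthalpy and a barrier is counted from the separated molecules, unless something else is named. For the deformation of the two molecules, the electronic distortion energy of partner A at B3LYP-D3(BJ)/def2-SVP in the gas phase, 16.8 kcal/mol, is larger than that of partner B, 5.6 kcal/mol. Against this stands an electronic interaction energy of -11.5 kcal/mol between the two distorted partners at the transition state at B3LYP-D3(BJ)/def2-SVP in the gas phase.

And the two ends of the step? They are separated by a reaction energy that comes to -82.8 kcal/mol between the separate, relaxed molecules of the two sides, in enthalpy at ωB97M-V/def2-TZVP//B3LYP-D3(BJ)/def2-SVP in the gas phase.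

How high is the saddle point itself? On the geometries optimised at B3LYP-D3(BJ)/def2-SVP, the saddle point's and those of the minima on both sides, the barrier in enthalpy above the separated molecules in the gas phase comes to 10.9 kcal/mol at B3LYP-D3(BJ)/def2-SVP, 13.0 kcal/mol at B3LYP-D3(BJ)/def2-TZVP, 14.9 kcal/mol at ωB97X-D/def2-SVP, 17.0 kcal/mol at ωB97X-D/def2-TZVP and 15.0 kcal/mol at ωB97M-V/def2-TZVP. The blind forecast of 13.5 kcal/mol for the barrier in enthalpy above the separated molecules at ωB97M-V/def2-TZVP//B3LYP-D3(BJ)/def2-SVP in the gas phase proved 1.5 kcal/mol too low, which counts as a hit.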